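The tert-butyl member: `CC(C)(C)/[CH:6]=[CH:4]/[CH2:9][SiH:8](C)C>>CC(C)(C)[C@H:6]([SiH:8](C)C)[CH:4]=[CH2:9]`. The methoxymethyl member: `COC/[CH:6]=[CH:4]/[CH2:9][SiH:8](C)C>>COC[C@H:6]([CH:4]=[CH2:9])[SiH:8](C)C`. The two reactions drawn here belong to one class: read from left to right, each is a 1,3-silyl shift of an allylsilane.

One change separates the two structures: the group on C6. In the tert-butyl member that group is tert-butyl, whose attached carbon carries three methyl groups. In the methoxymethyl member it is methoxymethyl, a methylene joined to C6 with a methoxy oxygen on it, and a methyl on that oxygen. The rest of the drawing is common to both. Each reactant is an open-chain allylsilane with no stereocentre: C6 and C4 share a trans double bond, C4 is joined to the methylene carbon C9, and C9 holds Si8, a silicon with two methyl groups and one hydrogen. In both reactions Si8-C6 forms and Si8-C9 breaks. C4-C6 drops to a single bond and C9-C4 rises to a double bond. The changed group stands directly on C6, an atom that gains a bond. Silicon keeps its two methyl groups and its hydrogen. Each product has C6 as a stereocentre, drawn in one configuration, bearing a hydrogen, the changed group, the dimethylsilyl group and a vinyl group made of C4 and C9, with C9 as the terminal methylene.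

Every barrier below is an electronic energy at B3LYP-D3(BJ)/def2-SVP; one set of geometries, from the gas phase, serves both media; a barrier means, for both members, the height above the reactant at its lowest located minimum; which barrier is the lower is said only for gaps over 1.0 kcal/mol. In the gas phase one finds a barrier of 52.1 kcal/mol for the tert-butyl member and of 50.7 kcal/mol for the methoxymethyl member, a gap of 1.4 kcal/mol with the methoxymethyl member as the lower. The tert-butyl member's barrier stands at 51.6 kcal/mol and the methoxymethyl member's at 49.8 kcal/mol in a conductor-like polarizable continuum model of acetonitrile; the methoxymethyl member's is the lower by 1.8 kcal/mol. Set against the gas phase, the conductor-like model of acetonitrile moves the tert-butyl member's barrier by -0.5 kcal/mol and the methoxymethyl member's by -0.9 kcal/mol; with its sign, as the methoxymethyl member's barrier less the tert-butyl member's, the gap reads -1.4 kcal/mol and then -1.8 kcal/mol: a move of 0.4 kcal/mol. Among 257 counted pairs that 198 reactions of the class form, the sizes of the moves have these medians: 1.1 kcal/mol for a barrier, 0.3 kcal/mol for a gap; for eight of ten gaps the move is 0.9 kcal/mol or less; of the 166 pairs whose gap is called in the gas phase, the order in the conductor-like model of acetonitrile is the same in 160, the reverse in none and too close to call in 6; the count takes in this pair too. With a further pair of the class in view, the gap in the conductor-like model of acetonitrile is estimated as the gap in the gas phase, plus or minus 0.9 kcal/mol in eight cases of ten; a single barrier is another matter: its median move, 1.1 kcal/mol, is at least twice the gap's, 0.3 kcal/mol; none of these numbers says how accurate the continuum model is. Here the gap moves by 0.4 kcal/mol, which is within the allowance of 0.9 kcal/mol; the order of the two holds, with the methoxymethyl member the lower in the gas phase as in the conductor-like model of acetonitrile.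

How often such an estimate holds was counted on some computed cases of the class; for further cases it may hold less often.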